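Student: My azide can add to my alkyne in two orientations, so what has to happen on each, and how do the two compare?

Tutor: Begin with the bonds, in `Clc1ccc([N:7]=[N+:8]=[N-:6])cc1.c1csc([C:3]#[CH:2])c1>>Clc1ccc(-[n:7]2[n:8][n:6][cH:2][c:3]2-c2cccs2)cc1`: N7-C3 forms and N6-C2 forms. No bond is drawn as breaking outright. Now look at who those atoms are. N7 is the azide nitrogen that carries the chlorophenyl ring, N8 is the central nitrogen, and N6 is the terminal one. C3 is the alkyne carbon that carries the thiophene ring, and C2 is the alkyne carbon that carries hydrogen.

Swap the pairing at the alkyne and you have the rival, `Clc1ccc([N:7]=[N+:8]=[N-:6])cc1.c1csc([C:3]#[CH:2])c1>>Clc1ccc(-[n:7]2[n:8][n:6][c:3](-c3cccs3)[cH:2]2)cc1`: N7-C2 forms and N6-C3 forms. The two products are `Clc1ccc(-[n:7]2[n:8][n:6][cH:2][c:3]2-c2cccs2)cc1` and `Clc1ccc(-[n:7]2[cH:2][c:3](-c3cccs3)[n:6][n:8]2)cc1`. Each has a five-membered ring of three nitrogens and two carbons, and each carries the chlorophenyl ring on a ring nitrogen and the thiophene ring on a ring carbon. They differ in where the thiophene ring stands: in the former its ring carbon is bonded to the nitrogen with the chlorophenyl ring, and in the latter it is one atom further round. Call the pairing with N7-C3 the substituted carbon at substituted nitrogen path, and the pairing with N6-C3 the substituted carbon at terminal nitrogen path.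

One convention for what comes: the charges are IAO charges and the bond orders are of Wiberg's kind, in the IAO basis, at B3LYP-D3(BJ)/def2-SVP. On both paths the order of N8-N6 goes down, and the order of C3-C2 goes down too.

That leaves three open questions. How far have the new bonds come at each transition state? How high is each barrier? And what differs between the two transition states?

Take the path with N7-C3 and N6-C2. N7-C3 has made 16% of its change in bond order at the transition state of the substituted carbon at substituted nitrogen path, and N6-C2 has made 27% of its change in bond order. Now the rival, with N7-C2 and N6-C3. N7-C2 has made 23% of its change in bond order at the transition state of the substituted carbon at terminal nitrogen path, and N6-C3 has made 22% of its change in bond order. N7-C2 and N6-C3 are about equally far along at the transition state of the substituted carbon at terminal nitrogen path. Where do these saddle points stand along their paths? The transition state is early in both paths.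

Now the heights. What follows is electronic energy at ωB97M-V/def2-TZVP on geometries from B3LYP-D3(BJ)/def2-SVP in the gas phase, with each barrier counted from the separated molecules, wherever nothing else is named. With the two transition states side by side, the barrier in electronic energy above the separated molecules at ωB97M-V/def2-TZVP//B3LYP-D3(BJ)/def2-SVP in the gas phase on the substituted carbon at substituted nitrogen path, 18.9 kcal/mol, and that on the substituted carbon at terminal nitrogen path, 19.8 kcal/mol, are about the same. As a gap, the barrier in electronic energy above the separated molecules at ωB97M-V/def2-TZVP//B3LYP-D3(BJ)/def2-SVP in the gas phase of the substituted carbon at terminal nitrogen path and that of the substituted carbon at substituted nitrogen path lie 0.9 kcal/mol apart, which counts as about the same. Can these two barriers name one pairing? The substituted carbon at substituted nitrogen path and the substituted carbon at terminal nitrogen path lie too close to name a winner.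

What about the other ends of the paths, the two products? The reaction energy in electronic energy between the separate, relaxed molecules of the two sides at ωB97M-V/def2-TZVP//B3LYP-D3(BJ)/def2-SVP in the gas phase on the substituted carbon at terminal nitrogen path, -71.7 kcal/mol, is lower than that on the substituted carbon at substituted nitrogen path, -70.5 kcal/mol.

Next, what do the charges look like at the two saddle points? Start at the terminal nitrogen: the charge on N6 at the transition state of the substituted carbon at substituted nitrogen path, -0.14 e, and that at the transition state of the substituted carbon at terminal nitrogen path, -0.14 e, are about the same. The nitrogen carrying the chlorophenyl ring shows -0.19 e on N7 at the transition state of the substituted carbon at substituted nitrogen path beside -0.17 e on N7 at the transition state of the substituted carbon at terminal nitrogen path. The alkyne carbon carrying the thiophene ring shows -0.01 e on C3 at the transition state of the substituted carbon at substituted nitrogen path beside -0.05 e on C3 at the transition state of the substituted carbon at terminal nitrogen path. The alkyne carbon carrying hydrogen shows -0.19 e on C2 at the transition state of the substituted carbon at substituted nitrogen path beside -0.19 e on C2 at the transition state of the substituted carbon at terminal nitrogen path.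

The same two barriers also appear at the level used for the geometries: the barrier in electronic energy above the separated molecules at B3LYP-D3(BJ)/def2-SVP in the gas phase on the substituted carbon at terminal nitrogen path, 14.0 kcal/mol, is higher than that on the substituted carbon at substituted nitrogen path, 11.9 kcal/mol.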